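Look at the reaction as drawn: `CC[N+:3](=[CH2:9])[O-:5].Fc1cccc([C:4]#[CH:6])c1>>CC[N:3]1[CH2:9][C:4](c2cccc(F)c2)=[CH:6][O:5]1`. On the left, N3 carries an ethyl group and a positive formal charge, O5 sits on N3 with a negative formal charge, and C9 is a methylene end double-bonded to N3. Also on the left, C4 bears the meta-fluorophenyl ring, and C6 is the terminal alkyne carbon with its hydrogen.

As drawn, from left to right, this step is a 1,3-dipolar cycloaddition of a nitrone to an alkyne. Which bonds have to change? Two bonds form, C9-C4 and O5-C6. The drawn product has a ring of five atoms. C9-N3 drops to a single bond. C4-C6 is drawn triple on the left and double on the right.

Now, how high is the barrier of this step? What do you mean by "the barrier" at all? Which kind of energy, and counted from where?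

Unless something else is named, barriers are counted from the separated molecules and given in electronic energy, in the gas phase, at ωB97M-V/def2-TZVP//B3LYP-D3(BJ)/def2-SVP. On that convention the calculation finds a 13.6 kcal/mol barrier in electronic energy above the separated molecules at ωB97M-V/def2-TZVP//B3LYP-D3(BJ)/def2-SVP in the gas phase.

What happens as you leave the bare electronic energy? Take zero-point energy, and you get a 14.7 kcal/mol barrier in electronic energy with zero-point energy above the separated molecules at ωB97M-V/def2-TZVP//B3LYP-D3(BJ)/def2-SVP in the gas phase. The enthalpy of activation is the heat content of the transition state minus that of the reactants, with zero-point and thermal terms included. This step has a 14.3 kcal/mol barrier in enthalpy above the separated molecules at ωB97M-V/def2-TZVP//B3LYP-D3(BJ)/def2-SVP in the gas phase. How does that compare with the electronic value? At B3LYP-D3(BJ)/def2-SVP in the gas phase, enthalpy in place of electronic energy moves the barrier, counted from the separated molecules, by 0.7 kcal/mol: the two values count as about the same.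

Free energy is the next kind. In the harmonic treatment the step carries a 26.7 kcal/mol barrier in free energy (harmonic, 1 atm) above the separated molecules at ωB97M-V/def2-TZVP//B3LYP-D3(BJ)/def2-SVP in the gas phase. What do the low modes do? Treated after Grimme, they leave you with a 28.0 kcal/mol barrier in free energy (low modes after Grimme, 1 atm) above the separated molecules at ωB97M-V/def2-TZVP//B3LYP-D3(BJ)/def2-SVP in the gas phase. Last comes the standard state, where the harmonic treatment gives a 24.8 kcal/mol barrier in free energy (harmonic, 1 M) above the separated molecules at ωB97M-V/def2-TZVP//B3LYP-D3(BJ)/def2-SVP in the gas phase and the Grimme treatment gives a 26.1 kcal/mol barrier in free energy (low modes after Grimme, 1 M) above the separated molecules at ωB97M-V/def2-TZVP//B3LYP-D3(BJ)/def2-SVP in the gas phase.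

And the starting point? Every number so far begins from the separated molecules. The same saddle point also carries an 18.3 kcal/mol barrier in electronic energy above the complex of the two partners at ωB97M-V/def2-TZVP//B3LYP-D3(BJ)/def2-SVP in the gas phase. With the low modes after Grimme, you find a 20.3 kcal/mol barrier in free energy (low modes after Grimme, 1 atm) above the complex of the two partners at ωB97M-V/def2-TZVP//B3LYP-D3(BJ)/def2-SVP in the gas phase. How far apart do the two zeros lie? Counted from the complex of the two partners the barrier in electronic energy at B3LYP-D3(BJ)/def2-SVP in the gas phase is 6.1 kcal/mol higher than counted from the separated molecules. The depth of the complex is no sharp number here: in a double-zeta basis close partners borrow each other's basis functions, and that lowers both the complex and the transition state by a few kcal/mol against the separated molecules.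

And where does the step lead? The path has a reaction energy that comes to -44.4 kcal/mol in electronic energy between the minima at the two ends of the path at B3LYP-D3(BJ)/def2-SVP in the gas phase. The step closes with a reaction energy that comes to -45.1 kcal/mol in electronic energy between the minima at the two ends of the path at ωB97M-V/def2-TZVP//B3LYP-D3(BJ)/def2-SVP in the gas phase.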